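`C=[C:7](/[N:6]=[C:8](/C)[NH2:1])[CH:3](C)C`

Six reacting atoms, C3, C7, N6, C8, N1 and H1, form the ring at the saddle point of this step: `C=[C:7](/[N:6]=[C:8](/C)[NH2:1])[CH:3](C)C>>C[CH2:3]C.[H]/[N:1]=[C:8](\C)[N:6]=[C:7]=C`. Before trusting any energy, a sceptic reads the two sides. On the left, C7 carries a methylene end and is joined to C3, which bears two methyl groups, and to N6. N6 is double-bonded to C8, and C8 bears a methyl group and the amino nitrogen N1. On the right stand two molecules, `CCC` and `[H]/N=C(\C)N=C=C`.

What has to happen for the one to become the two? H1 passes from N1 to C3: the N1-H1 bond breaks and the C3-H1 bond forms. The C3-C7 bond breaks as well. C8-N1 rises to a double bond, C8-N6 drops to a single bond, and C7-N6 rises to a double bond.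

Where do the structures come from? The saddle point and the minima on both sides were optimised at B3LYP-D3(BJ)/def2-SVP, and B3LYP/def2-SVP and M06-2X/def2-TZVP are single points on those geometries. How high is this barrier, then, and how far does its number differ from level to level? The counting has to be settled before any value. Barriers are counted from the minimum at the reactant end of the path; unless something else is named they are given in electronic energy, in the gas phase, at B3LYP-D3(BJ)/def2-SVP.

Does the dispersion term make a difference to this saddle point? At B3LYP-D3(BJ)/def2-SVP, in electronic energy, the D3(BJ) dispersion term moves the barrier, counted from the minimum at the reactant end of the path, by 0.6 kcal/mol, which counts as about the same. And what does a move to M06-2X/def2-TZVP do? Going from B3LYP-D3(BJ)/def2-SVP to M06-2X/def2-TZVP//B3LYP-D3(BJ)/def2-SVP, in electronic energy in the gas phase, raises the barrier, counted from the minimum at the reactant end of the path, by 4.0 kcal/mol.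

With the shifts known, the heights themselves can be asked for. As computed, on the geometries optimised at B3LYP-D3(BJ)/def2-SVP, the saddle point's and those of the minima on both sides, the barrier in electronic energy above the minimum at the reactant end of the path in the gas phase comes to 71.4 kcal/mol at B3LYP-D3(BJ)/def2-SVP, 71.9 kcal/mol at B3LYP/def2-SVP and 75.4 kcal/mol at M06-2X/def2-TZVP.

One question is still open: how do the two ends of the path stand against each other? The calculation gives a 33.8 kcal/mol reaction energy in electronic energy between the minima at the two ends of the path at B3LYP-D3(BJ)/def2-SVP in the gas phase. Beside it stands a 30.3 kcal/mol reaction energy in electronic energy between the minima at the two ends of the path at B3LYP/def2-SVP//B3LYP-D3(BJ)/def2-SVP in the gas phase. Then comes a 34.0 kcal/mol reaction energy in electronic energy between the minima at the two ends of the path at M06-2X/def2-TZVP//B3LYP-D3(BJ)/def2-SVP in the gas phase.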